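In `C[Si](C)(C)[C:3]([CH:6]=[CH2:5])=[CH2:9].N#C[C:7]#[C:4]C#N>>C[Si](C)(C)[C:3]1=[CH:6][CH2:5][C:7](C#N)=[C:4](C#N)[CH2:9]1`, which bonds are new on the product side, which are gone, and what sits at the reacting atoms?

C7 and C4 of `N#CC#CC#N` each carry a cyano group, and these two carbons are joined to one another by a triple bond. In `[CH2:5]=[CH:6][C:3](=[CH2:9])[Si](C)(C)C`, C5 and C9 are methylene ends, each with two hydrogens; C6, next to C5, bears one hydrogen, and C3, next to C9, bears the trimethylsilyl group through a carbon-silicon bond.

As drawn, from left to right, this step is a Diels-Alder reaction with an alkyne as the dienophile.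

The molecule `[CH2:5]=[CH:6][C:3](=[CH2:9])[Si](C)(C)C` is the diene, with the double bonds C5-C6 and C3-C9 linked through the single bond C6-C3, which places the trimethylsilyl group on an inner carbon of the diene. The molecule `N#C[C:7]#[C:4]C#N` is the alkyne. Two new bonds appear on the product side: C5-C7 forms and C9-C4 forms, both as carbon-carbon single bonds. No bond breaks in the drawing. C5-C6 drops to a single bond, C3-C9 drops to a single bond, C7-C4 drops from a triple to a double bond, and C6-C3 rises to a double bond. The product `C[Si](C)(C)[C:3]1=[CH:6][CH2:5][C:7](C#N)=[C:4](C#N)[CH2:9]1` is one molecule, a carbon ring of six atoms, with C3, C6, C5, C7, C4 and C9 in ring order. Its two ring double bonds are separated on each side by one methylene group, C5 on one side and C9 on the other.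

Each reaction energy is taken between the separate, relaxed molecules of the two sides; electronic energies in the gas phase are used throughout; only the level of the energy changes: the geometries are those of B3LYP-D3(BJ)/def2-SVP. This step's reaction energy is -69.9 kcal/mol at M06-2X/def2-TZVP and -73.6 kcal/mol at ωB97M-V/def2-TZVP; the shift is -3.7 kcal/mol. In this class, with 121 steps counted, the median shift is -4.1 kcal/mol and eight of ten fall between -5.1 kcal/mol and -3.3 kcal/mol; among those counted, this step lies inside that span. On a further step of the class, its reaction energy at M06-2X/def2-TZVP less 4.1 kcal/mol stands for the one at ωB97M-V/def2-TZVP; the margin is 1.0 kcal/mol, that span's farthest reach from its median; the margin tells how well the one level can stand in for the other in this class, not how accurate either is. Worked on this step, -69.9 kcal/mol less 4.1 kcal/mol makes -74.0 kcal/mol; the calculation at ωB97M-V/def2-TZVP has -73.6 kcal/mol; 0.4 kcal/mol apart, inside the margin.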